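`Clc1ccc([C:6]#[N+:1][S-:9])cc1.c1coc([C:7]#[CH:4])c1>>Clc1ccc(-[c:6]2[n:1][s:9][cH:4][c:7]2-c2ccco2)cc1`

`Clc1ccc([C:6]#[N+:1][S-:9])cc1.C[C:7]#[CH:4]>>C[c:7]1[c:6](-c2ccc(Cl)cc2)[n:1][s:9][cH:4]1`

The two reactions drawn here belong to one class: read from left to right, each is a 1,3-dipolar cycloaddition of a nitrile sulfide to an alkyne.

Only the group on C7 changes between the two structures: the 2-furyl member carries a furan ring, joined through the ring carbon next to its oxygen, and the methyl member carries a methyl group. In each member the alkyne is terminal, with C7 triple-bonded to C4 and a hydrogen on C4. The other reactant is the same molecule in both members: a para-chlorophenyl group stands on C6, C6 is triple-bonded to N1, and N1 is bonded to S9. N1 bears a formal positive charge and S9 a formal negative charge. The reaction joins C6 and S9, the two ends of this three-atom chain, to the two alkyne carbons. C6-C7 forms, and S9-C4 forms. No bond breaks: C6-N1 and C7-C4, both drawn triple in the reactants, remain as bonds of the new ring, and the nitrogen-sulfur bond stays in place. The changed group therefore stands directly on a reacting atom, C7, which gains the new bond to C6. Each product contains a five-membered isothiazole ring. Round that ring run C6, N1, S9, C4 and C7; C6 keeps the para-chlorophenyl group, C7 keeps the 2-furyl or methyl group, and C4 keeps its hydrogen.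

The barriers are given at B3LYP-D3(BJ)/def2-SVP, in the gas phase, all of them; at 1.0 kcal/mol or less a gap counts as too close to call; either member's barrier starts from the separated molecules; the geometries come from B3LYP-D3(BJ)/def2-SVP for both kinds of energy, the harmonic frequencies from the same level; for the free energies every molecule counts as an ideal gas at 1 atm and 298.15 K; two freely moving molecules have become one body at the saddle point, which trades translation and rotation for vibration, and the free energy counts this trade where the electronic energy does not.

In electronic energy the calculation gives 5.7 kcal/mol for the 2-furyl member and 9.9 kcal/mol for the methyl member, a gap of 4.2 kcal/mol with the 2-furyl member as the lower.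

In free energy the barrier is 18.6 kcal/mol for the 2-furyl member and 21.2 kcal/mol for the methyl member; between the two lies a gap of 2.6 kcal/mol, the 2-furyl member being the lower.

The change from electronic energy to free energy moves the 2-furyl member's barrier by +12.9 kcal/mol and the methyl member's by +11.3 kcal/mol; with its sign, as the methyl member's barrier less the 2-furyl member's, the gap reads +4.2 kcal/mol and then +2.6 kcal/mol: a move of 1.6 kcal/mol.

Among 343 counted pairs that 273 reactions of the class form, a gap moves by 0.4 kcal/mol in the median where a barrier moves by 11.8 kcal/mol (sizes alone), and by 1.0 kcal/mol or less in eight pairs of ten; the order that is called in electronic energy, in 116 pairs, stands in free energy in 84, is turned round in none and is too close to call in 32; this pair is among those counted.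

Where a further pair of the class comes in, the gap in electronic energy carries over to free energy as it is, within 1.0 kcal/mol in eight cases of ten; the barriers themselves move at least twice as far: 11.8 kcal/mol in the median against 0.4 kcal/mol; the 1.0 kcal/mol comes from the spread of the gaps' moves and says nothing of the error of the harmonic treatment.

This pair's own move of the gap, 1.6 kcal/mol, lies beyond the 1.0 kcal/mol that covers eight cases of ten; the order of the two holds, with the 2-furyl member the lower in electronic energy as in free energy.

How often such an estimate holds was counted on some computed cases of the class; for further cases it may hold less often.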